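What can anyone know about this step before a single number exists? The forecaster could see the structures and which bonds change. It could see no energy, no length and no bond order from the calculation. The step as drawn is `C[C:6]1(C)[CH:7]=[CH:8][CH:3]=[C:2](c2ccc(Cl)cc2)[S:1]1>>C[C:6](C)=[CH:7]/[CH:8]=[CH:3]\[C:2](c1ccc(Cl)cc1)=[S:1]`. The left side is a six-membered ring holding one sulfur atom. In that ring S1 is bonded to C2 and to C6. C6 is the saturated ring carbon and carries two methyl groups, and C2 carries the chlorophenyl group. On the right side the ring is gone. In the drawing S1-C6 breaks, while S1-C2, C6-C7 and C8-C3 each rise to a double bond and C7-C8 and C3-C2 each drop to a single bond. The step drawn here, read from left to right, is a six-electron ring opening of a 2H-thiopyran, in which the bond from sulfur to the saturated ring carbon breaks, to an open-chain thiocarbonyl compound with a cis middle double bond.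

The drawing leaves three things open. How high is the barrier? How long is S1-C6 at the top? Where does the saddle point stand between the two ends?

The forecaster reasoned that carbon-sulfur bonds were long to begin with. From ring openings of this kind it expected only a limited stretch of S1-C6 at the transition state. The forecaster argued that the two methyl groups on C6 should stabilize partial positive character there and lower the barrier. The aryl group on C2 should also help the transition state by conjugating with the forming carbon-sulfur double bond. The forecaster concluded with one value for the barrier and one for S1-C6, and it pictured a central transition state.

Each of these needs checking, and the height comes first. For the energies in what now comes, barriers are counted from the minimum at the reactant end of the path; unless something else is named they are given in free energy (low modes after Grimme, 1 atm), in the gas phase, at ωB97M-V/def2-TZVP//B3LYP-D3(BJ)/def2-SVP. The calculation gives a barrier in free energy (low modes after Grimme, 1 atm) above the minimum at the reactant end of the path at ωB97M-V/def2-TZVP//B3LYP-D3(BJ)/def2-SVP in the gas phase that comes to 30.7 kcal/mol. The blind forecast of 26.0 kcal/mol for the barrier in free energy (low modes after Grimme, 1 atm) above the minimum at the reactant end of the path at ωB97M-V/def2-TZVP//B3LYP-D3(BJ)/def2-SVP in the gas phase came out 4.7 kcal/mol too low. The open form, for its part, comes with a reaction energy in free energy (low modes after Grimme, 1 atm) between the minima at the two ends of the path at ωB97M-V/def2-TZVP//B3LYP-D3(BJ)/def2-SVP in the gas phase that comes to 22.7 kcal/mol.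

Is there one saddle point between the two ends, or something with a stop on the way? The path has a single stage, and the saddle point carries a single imaginary frequency of 267i cm-1.

How long, then, is the breaking bond at that point? The closed ring starts with S1-C6 at 1.86 Å at the reactant end of the path, and the optimised saddle point has S1-C6 at 2.65 Å at the transition state. The forecast of 2.32 Å for S1-C6 came out 0.33 Å too short.

A length alone cannot place the saddle point on the path, so the bond orders have to be asked as well. Here charges are IAO charges and bond orders are Wiberg bond orders in the IAO basis, at B3LYP-D3(BJ)/def2-SVP. The breaking bond shows a bond order of 0.26 for S1-C6 at the transition state, and S1-C6 stands at 75% of its change in bond order. The computed structure has a bond order of 1.46 for S1-C2, a bond order of 1.46 for C6-C7 and a bond order of 1.46 for C8-C3. Next come a bond order of 1.36 for C7-C8 and a bond order of 1.33 for C3-C2. The blind forecast that the transition state would be central does not hold: the saddle point is late.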